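`O=C1CC[N+:9](=[CH2:2])[N-:7]1.C[C:1]#[C:4]c1cc(F)cc(F)c1`

The forecaster thought of a dipole at first sight, one running from the methylene carbon C2 through the positive nitrogen N9 to the negative nitrogen N7. What exactly is drawn has to be settled before that thought can be weighed. The reaction is `O=C1CC[N+:9](=[CH2:2])[N-:7]1.C[C:1]#[C:4]c1cc(F)cc(F)c1>>C[C:1]1=[C:4](c2cc(F)cc(F)c2)[N:7]2C(=O)CC[N:9]2[CH2:2]1`. The step drawn here, read from left to right, is a 1,3-dipolar cycloaddition of an azomethine imine to an alkyne. Partner A is `[CH2:2]=[N+:9]1CCC(=O)[N-:7]1`, which bears C2, N7 and N9, and partner B is `C[C:1]#[C:4]c1cc(F)cc(F)c1`, which bears C1 and C4. Two bonds form, C2-C1 and N7-C4. C1 carries the methyl group, C4 carries the difluorophenyl ring, and N7 is joined to the carbonyl carbon of its ring.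

Which end of each partner should engage, and how strongly? The forecaster reasoned that C2 was the electrophilic end of the dipole. It thought the lone pair of N7 was shared with the carbonyl, which would damp its reactivity. The forecaster argued that positive character developing at C4 would spread into the aryl ring. The methyl group on C1 was expected to stabilise neither charge. C1 should attack C2 first, and N7 should close onto C4 later. The forecaster expected a shorter C2-C1 distance and a longer N7-C4 distance at the transition state. It concluded that the step should be strongly exothermic. The forecaster assumed that the aryl group would have a small net effect on the barrier. It inferred an early transition state from the large exothermicity and the long forming bonds.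

What stands behind an energy here has to be fixed before any energy is quoted. The level is PBE0-D3(BJ)/def2-TZVP//B3LYP-D3(BJ)/def2-SVP in the gas phase, the energies are given in electronic energy and a barrier is counted from the complex of the two partners, unless something else is named. How much is at stake across the step? The calculation arrives at a reaction energy that comes to -51.3 kcal/mol between the minima at the two ends of the path, in electronic energy at PBE0-D3(BJ)/def2-TZVP//B3LYP-D3(BJ)/def2-SVP in the gas phase. And what must be climbed on the way? The answer is a barrier that comes to 15.2 kcal/mol above the complex of the two partners, in electronic energy at PBE0-D3(BJ)/def2-TZVP//B3LYP-D3(BJ)/def2-SVP in the gas phase. The blind forecast of 18.0 kcal/mol for the barrier in electronic energy above the complex of the two partners at PBE0-D3(BJ)/def2-TZVP//B3LYP-D3(BJ)/def2-SVP in the gas phase came out 2.8 kcal/mol too high.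

Where do the atoms stand at the saddle point? The optimised structure has a C2-C1 distance of 2.09 Å at the transition state, set against a C2-C1 distance of 1.52 Å at the product end of the path. The blind forecast of 2.18 Å for C2-C1 at the transition state came out 0.09 Å too long, which counts as a hit. The remaining forming bond comes with an N7-C4 distance of 2.49 Å, set against an N7-C4 distance of 1.40 Å at the product end of the path. The blind forecast of 2.50 Å for N7-C4 at the transition state came out 0.01 Å too long, which counts as a hit.

Distances leave the electrons unaccounted for, so the orbitals come next. Partner A has the HOMO of partner A at -6.2 eV at B3LYP-D3(BJ)/def2-SVP and the LUMO of partner A at -1.7 eV at B3LYP-D3(BJ)/def2-SVP. Partner B has the HOMO of partner B at -6.6 eV at B3LYP-D3(BJ)/def2-SVP and the LUMO of partner B at -1.3 eV at B3LYP-D3(BJ)/def2-SVP. The gap from the HOMO of partner A to the LUMO of partner B at B3LYP-D3(BJ)/def2-SVP, 4.9 eV, and the gap from the HOMO of partner B to the LUMO of partner A at B3LYP-D3(BJ)/def2-SVP, 4.9 eV, are about the same.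

How much charge has actually crossed between the partners, and how much bonding exists? Both need a definition. Charges are IAO charges and bond orders are Wiberg bond orders in the IAO basis, at B3LYP-D3(BJ)/def2-SVP. In the computed structure, partner A carries a net charge of 0.02 e on partner A at the transition state, and partner B carries a net charge of -0.02 e on partner B at the transition state.

What remains is the extent of bonding. The saddle point has a C2-C1 bond order of 0.39 at the transition state and an N7-C4 bond order of 0.18. The two bonds marked by the calculation for a loss of order stand at a C2-N9 bond order of 1.36 and a C1-C4 bond order of 2.38. Bond by bond, C2-C1 has covered 38% of the way to its product bond order, and N7-C4 has covered 17% of the way to its product bond order. The two forming bonds have made 28% of their change in bond order on average. On the position of the saddle point along the path, the blind forecast that the transition state would be early holds: this is an early transition state.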